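`CC[C:6](/C=[CH:8]\[C:2](=O)[NH2:4])=[O:9]`

The bonds to be made and broken, C6-C8 and O9-H4 on the one hand, C2-C8 and N4-H4 on the other, are read from the named atoms of `CC[C:6](/C=[CH:8]\[C:2](=O)[NH2:4])=[O:9]>>CC[C:6]1([OH:9])C=[CH:8]1.O=[C:2]=[NH:4]`. In this step, as in every member of its class, a carbon-carbon bond forms, a hydrogen-oxygen bond forms, a carbon-carbon bond breaks, a hydrogen-nitrogen bond breaks, a carbon-nitrogen single bond becomes a double bond and a carbon-oxygen double bond becomes a single bond; the members are steps that start from one molecule, all from a public data set and recomputed here. The sorting looks at the changing bonds and at which of them share an atom, at nothing beyond in the molecule; the members hold up to 10 non-hydrogen atoms. The reactant is a chain of six carbons with a ketone at one end of a carbon-carbon double bond and a primary amide at the other; the two carbonyl carbons stand cis on that double bond as drawn. C6 is the ketone carbon, and it bears the ethyl group, the oxygen O9 and one alkene carbon, which carries no label. C8 is the other alkene carbon, joined to the amide carbon C2. C2 carries the amide oxygen and the nitrogen N4, and N4 bears two hydrogens, H4 among them. H4 passes from N4 to O9, and C6-O9 drops to a single bond. C6-C8 closes a three-membered ring, a cyclopropene in which C6 bears the ethyl group and a hydroxyl group. The other product is isocyanic acid, in which C2-N4 rises to a double bond and N4 bears one hydrogen. At the saddle point the reacting atoms form a ring of six atoms: C6, C8, C2, N4, H4 and O9. Counted from the minimum at the reactant end of the path: electronic energies, gas phase, geometries from B3LYP-D3(BJ)/def2-SVP throughout. The barrier of this step: 91.4 kcal/mol at B3LYP/def2-SVP; 89.9 kcal/mol at B3LYP-D3(BJ)/def2-SVP; the move, -1.5 kcal/mol. For that change the class's median is -0.8 kcal/mol over 60 steps computed alike; eight of ten lie between -2.0 kcal/mol and +0.3 kcal/mol; this step lies inside that span. The class's median move, -0.8 kcal/mol, is smaller than the allowance, so it is the allowance that counts; for a next step of this class computed alike, add the class's median to its barrier at B3LYP/def2-SVP and allow 1.2 kcal/mol either way for the barrier at B3LYP-D3(BJ)/def2-SVP: eight of ten or more of the counted steps lay inside. If nothing is added, this step's barrier at B3LYP/def2-SVP is 1.5 kcal/mol off the one at B3LYP-D3(BJ)/def2-SVP; once the median is added the distance is 0.7 kcal/mol (the sum: 90.6 kcal/mol): within the allowance. This step is itself among the 60 steps counted.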